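`C[SiH:1](C)[O:5]/[C:4](C(F)(F)F)=[CH:6]\[C:9](C(F)F)=[O:3]`

For later: one saddle point, three levels. Si1 carries two methyl groups and a hydrogen and is bonded to O5. O5 sits on C4, which also bears the trifluoromethyl group. C9 bears the difluoromethyl group and is the carbonyl carbon, with O3 as its oxygen. C6, with its single hydrogen, links C4 and C9. The step as drawn: `C[SiH:1](C)[O:5]/[C:4](C(F)(F)F)=[CH:6]\[C:9](C(F)F)=[O:3]>>C[SiH:1](C)[O:3]/[C:9](C(F)F)=[CH:6]\[C:4](C(F)(F)F)=[O:5]`.

Reading left to right, O3-Si1 forms and O5-Si1 breaks. C9-C6 rises to a double bond and C4-O5 rises to a double bond, while O3-C9 and C6-C4 each drop to a single bond. The two ends of the chain differ, so the product is a different molecule: the trifluoromethyl group ends up on the carbonyl carbon and the difluoromethyl group on the carbon bearing the silyloxy oxygen.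

The step drawn here, read from left to right, is a 1,5-shift of a silyl group between the two oxygens of a silyl enol ether of a 1,3-dicarbonyl compound.

The saddle point and the minima on both sides were optimised at B3LYP-D3(BJ)/def2-SVP, in gas phase; every other level here is a single point on those geometries. How high is the barrier for Si1 to pass from O5 to O3, and how far does that number differ at ωB97X-D/def2-SVP and at ωB97X-D/def2-TZVP? Does the step cost energy or release any?

Convention for these notes: barriers are counted from the reactant at its lowest located minimum; unless something else is named they are given in electronic energy, in the gas phase, at B3LYP-D3(BJ)/def2-SVP. The passage of Si1 from O5 to O3 has a barrier in electronic energy above the reactant at its lowest located minimum at B3LYP-D3(BJ)/def2-SVP in the gas phase that comes to 11.0 kcal/mol. Swapping in the second functional on the same basis set brings a barrier in electronic energy above the reactant at its lowest located minimum at ωB97X-D/def2-SVP//B3LYP-D3(BJ)/def2-SVP in the gas phase that comes to 11.9 kcal/mol. With the basis set changed as well, the calculation has a barrier in electronic energy above the reactant at its lowest located minimum at ωB97X-D/def2-TZVP//B3LYP-D3(BJ)/def2-SVP in the gas phase that comes to 13.1 kcal/mol.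

Now the two sides of the step. Moving the silyl group across the chain comes with a reaction energy of -0.3 kcal/mol in electronic energy between the separate, relaxed molecules of the two sides at B3LYP-D3(BJ)/def2-SVP in the gas phase. The second level has a reaction energy of -0.3 kcal/mol in electronic energy between the separate, relaxed molecules of the two sides at ωB97X-D/def2-SVP//B3LYP-D3(BJ)/def2-SVP in the gas phase. The third has a reaction energy of 0.0 kcal/mol in electronic energy between the separate, relaxed molecules of the two sides at ωB97X-D/def2-TZVP//B3LYP-D3(BJ)/def2-SVP in the gas phase.

Next, the barrier shifts against the geometry's own level, in the same order. For the change of functional on the same basis set, going from B3LYP-D3(BJ)/def2-SVP to ωB97X-D/def2-SVP//B3LYP-D3(BJ)/def2-SVP, in electronic energy in the gas phase, moves the barrier, counted from the reactant at its lowest located minimum, by 0.8 kcal/mol, which counts as about the same. For the change of functional and basis set, going from B3LYP-D3(BJ)/def2-SVP to ωB97X-D/def2-TZVP//B3LYP-D3(BJ)/def2-SVP, in electronic energy in the gas phase, raises the barrier, counted from the reactant at its lowest located minimum, by 2.1 kcal/mol.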